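What happens in `N[CH-:9][NH+:8]=[CH2:6].C[CH:3](C)C>>C[C:3](C)(C)[CH:9](N)[NH:8][CH3:6]`? The forecaster thought of a concerted group transfer of the ene type. The drawing gives the pieces for that thought. C3 carries three methyl groups and H3, C9 carries an amino group and is joined to N8, and N8 is double-bonded to C6. N8 bears a formal positive charge and C9 a formal negative one. Three bonds must change as drawn: C3-C9 forms, C6-H3 forms and C3-H3 breaks. Partner A is `[CH2:6]=[NH+:8][CH-:9]N`, which bears C6, N8 and C9, and partner B is `C[CH:3](C)C`, which bears H3 and C3.

The forecaster reasoned that a saturated carbon would be a poor hydrogen donor. The forecaster argued that the amino group on C9 would stabilise the dipole and raise the barrier. The forecaster judged that quenching the dipole would make the step strongly downhill, so the transition state should not be very late. These opposing effects were expected to fix the height of the barrier. The forecaster pictured C3-H3 stretched and C6-H3 still the longer of the two. A central transition state was expected, with C3-C9 only partly formed.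

Each of those claims needs its own number, and the geometry comes at the start. How far has H3 moved from C3? The calculation starts from C3-H3 measuring 1.11 Å at the reactant end of the path and reaches C3-H3 measuring 1.63 Å at the transition state. The forecast of 1.34 Å for C3-H3 is 0.29 Å shorter than the calculated value. And how near has H3 come to C6? The computed values are C6-H3 measuring 1.11 Å at the product end of the path and C6-H3 measuring 1.26 Å at the transition state. The forecast of 1.48 Å for C6-H3 is 0.22 Å longer than the calculated value. Set side by side, C3-H3 at the transition state, 1.63 Å, is longer than C6-H3, 1.26 Å. What remains to be known about the carbon-carbon contact? The optimised structures give C3-C9 measuring 1.58 Å at the product end of the path and C3-C9 measuring 2.94 Å at the transition state.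

Only now does the cost come into question. What follows is electronic energy at ωB97M-V/def2-TZVP on geometries from B3LYP-D3(BJ)/def2-SVP in the gas phase wherever nothing else is named, with each barrier counted from the separated molecules. Which partner pays for the change of shape? The electronic distortion energy of partner A at B3LYP-D3(BJ)/def2-SVP in the gas phase, 14.6 kcal/mol, is smaller than that of partner B, 49.9 kcal/mol. What do the two partners receive in return once they are distorted? The calculation gives an electronic interaction energy of -38.2 kcal/mol between the two distorted partners at the transition state at B3LYP-D3(BJ)/def2-SVP in the gas phase. The 14.6 kcal/mol of electronic energy to distort partner A, the 49.9 kcal/mol of electronic energy to distort partner B and the electronic interaction energy of -38.2 kcal/mol between them add up to the barrier of 26.3 kcal/mol in electronic energy above the separated molecules at B3LYP-D3(BJ)/def2-SVP in the gas phase. The convention named above, for its part, gives a barrier of 32.4 kcal/mol in electronic energy above the separated molecules at ωB97M-V/def2-TZVP//B3LYP-D3(BJ)/def2-SVP in the gas phase. The blind forecast of 32.0 kcal/mol for the barrier in electronic energy above the separated molecules at ωB97M-V/def2-TZVP//B3LYP-D3(BJ)/def2-SVP in the gas phase lies 0.4 kcal/mol under the calculated value and counts as a hit.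

What remains is the look of the transition state, and a sceptic wants that in more than lengths. By bond order is meant the Wiberg bond order in the IAO basis, by charge the IAO charge, at B3LYP-D3(BJ)/def2-SVP. Which pair of frontier orbitals stands closer? The gap from the HOMO of partner B to the LUMO of partner A at B3LYP-D3(BJ)/def2-SVP, 9.4 eV, is larger than the gap from the HOMO of partner A to the LUMO of partner B at B3LYP-D3(BJ)/def2-SVP, 5.0 eV. Does charge pass between the molecules at all? Partner A has given up 0.27 e of charge at the transition state, and partner B has taken up 0.27 e of charge at the transition state. Where does it show on the carbon that receives the hydrogen? For C6 the path has a charge of -0.49 e on C6 at the reactant end of the path and a charge of -0.33 e on C6 at the transition state. For C9 the same two points have a charge of -0.05 e on C9 at the reactant end of the path and a charge of 0.05 e on C9 at the transition state.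

How far has each bond come? Bond orders can answer that directly. The bond order of C6-H3 at the transition state, 0.64, is larger than that of C3-C9, 0.25. C3-C9 has made 26% of its change in bond order at the transition state. C6-H3 has made 68% of its change in bond order. C3-H3 has made 67% of its change in bond order. The three forming and breaking bonds have made 54% of their change in bond order on average, and the step has a synchronicity of 0.75 at the transition state. The blind forecast that the transition state would be central holds: this is a central transition state.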